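The groups at the reacting atoms can be read off the drawing: `C[C:6]#[N+:8][CH2-:7].CCO[C:5](C)=[CH2:3]>>CCO[C@@:5]1(C)[C:6](C)=[N:8][CH2:7][CH2:3]1`. As drawn, from left to right, this step is a 1,3-dipolar cycloaddition of a nitrile ylide to an alkene. The nitrile ylide `[CH2-:7][N+:8]#[C:6]C` has a methyl group on C6, the carbon at one end of its carbon-nitrogen triple bond. N8, at the other end of that bond, carries the formal plus charge. Next to N8 stands C7, a methylene end with the formal minus charge. The alkene `[CH2:3]=[C:5](C)OCC` has an ethoxy group and a methyl group on C5, and C3 is a plain methylene end. Two bonds form, C6-C5 and C7-C3, and C5-C3 drops to a single bond. The carbon-nitrogen triple bond is drawn as a double bond in the product `CCO[C@:5]1(C)[CH2:3][CH2:7][N:8]=[C:6]1C`, where both formal charges are gone. That product has a new five-membered ring of C5, C6, N8, C7 and C3. C5 is now a ring carbon with four different substituents: the ethoxy group, the methyl group, C6 and C3. C6 now bears its methyl group, C5 and a double bond to N8. Counted from the separated molecules: electronic energies, gas phase, geometries from B3LYP-D3(BJ)/def2-SVP throughout. At B3LYP-D3(BJ)/def2-SVP this step's barrier is 8.8 kcal/mol, at B3LYP-D3(BJ)/def2-TZVP 11.0 kcal/mol: a move by +2.2 kcal/mol. The class's own record, 105 steps computed alike: a median move of +1.8 kcal/mol, eight of ten from +1.4 kcal/mol to +2.2 kcal/mol: this step lies at the upper edge of that span. For a next step of this class computed alike, add the class's median to its barrier at B3LYP-D3(BJ)/def2-SVP and allow 0.4 kcal/mol either way for the barrier at B3LYP-D3(BJ)/def2-TZVP: the sum lay that near in eight of ten or more of the steps counted. If nothing is added, this step's barrier at B3LYP-D3(BJ)/def2-SVP is 2.2 kcal/mol off the one at B3LYP-D3(BJ)/def2-TZVP; the sum with the median, 10.6 kcal/mol, is 0.4 kcal/mol off, within the allowance. None of the 105 steps counted is this step.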